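I have this step in front of me: how far along its path does the saddle point lie, and does the step go with its class?

A good question, and we will take it slowly, beginning with the drawing: `CO[C:5](=[CH2:7])[N-:6][N+:2]#[C:4]C>>CO[C:5]1=[N:6][N:2]=[C:4](C)[CH2:7]1`. Look at what sits on the reacting atoms. C5 carries a methoxy group through its oxygen, and a double bond joins it to C7, a methylene end with two hydrogens and no other substituent. C5 is also bonded to N6, which bears the negative formal charge and has no group of its own. N2 bears the positive formal charge and stands between N6 and C4, with a triple bond to C4. C4 carries a methyl group. So the open chain runs from the methylene end C7 through C5, N6 and N2 to C4, with the methoxy group on C5 and the methyl group on C4.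

As drawn, from left to right, this step is a 1,5-electrocyclisation of an N-vinyl nitrile imine.

Now walk through what has to change between the two drawings. One bond is new: C4-C7 forms, and it joins the two ends of the chain. C5-C7 drops to a single bond. N6-C5 rises to a double bond. C4-N2 goes from the triple bond of the reactant to a double bond. N6-N2 is drawn as a single bond on both sides. The two formal charges are gone from the product, which is drawn neutral.

The product is a five-membered ring that carries the methoxy group and the methyl group. Going round it, the atoms are C5, N6, N2, C4 and C7. The methoxy group stays on C5, the methyl group stays on C4, and C7 is now the methylene link between those two carbons.

That leaves your question: where the saddle point stands on the path between the open chain and the ring, told by the new bond C4-C7.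

A bond's progress is the share made of its change in Wiberg bond order from end to end of the path; the energies, electronic, in the gas phase, at B3LYP-D3(BJ)/def2-SVP, count from the minimum at the reactant end of the path. The step has a barrier of 14.0 kcal/mol and a reaction energy of -45.0 kcal/mol. At the saddle point C4-C7 measures 2.49 Å (bond order 0.30). 24%: so far the forming bond has come at the saddle point; over 104 steps of the class, computed alike, the median is 26%, and the middle eight tenths run from 25% to 28%: this step lies at the lower edge of that span, within a point of its end. These steps split at their median reaction energy, -39.9 kcal/mol: the more downhill half has its saddle points at a median of 26%, the other half at 27%: within a point of each other: in this class the two halves do not part; this step is of the more downhill half. Three classes computed alike, in the order of their median reaction energies, each with that median and with the median of how far the bonds have come at its saddle points: this step's class, 104 steps: -39.9 kcal/mol, 26%; a [2+2] cycloaddition of two ketenes to a cyclobutane-1,3-dione, 68 steps: -27.8 kcal/mol, 39%; a [2+2] cycloreversion of a beta-lactam to an alkene and an isocyanate, 36 steps: +13.8 kcal/mol, 66%. Within 2 points of the median of this step's class: there lie eight of ten or more of its steps, and so much a next step of the class has to allow for. This step's reaction energy is better taken from ωB97M-V/def2-TZVP, which on the same geometries gives -55.8 kcal/mol. At ωB97M-V/def2-TZVP the median reaction energy for this step's class would be about -51 kcal/mol in place of -39.9 kcal/mol.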